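How far along its path does the saddle point of this step lie, and where does that stand among the steps of its class?

The groups on and next to the reacting atoms can be read off the reaction as drawn: `[N-:2]=[N+:4]=[O:1].O=C1C=CC(=O)N1C[CH:5]=[CH2:8]>>O=C1C=CC(=O)N1C[C@@H:5]1[N:2]=[N:4][O:1][CH2:8]1`. Nitrous oxide, `[N-:2]=[N+:4]=[O:1]`, is a chain of three atoms, N2, N4 and O1, with a substituent on none of them. N2 bears the formal negative charge, N4 bears the formal positive charge, and O1 stands at the other end of the chain, double-bonded to N4. The alkene, `O=C1C=CC(=O)N1C[CH:5]=[CH2:8]`, has its reacting double bond between C5 and C8. C8 is a methylene end with two hydrogens and nothing else. C5 carries one hydrogen and a methylene group, and that methylene group is the link to the nitrogen of an imide. The imide ring has five members: its nitrogen, two carbonyl carbons, and two carbons joined by a double bond of their own. One methylene group thus stands between C5 and the imide nitrogen, and the imide ring appears unchanged in the product.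

The step drawn here, read from left to right, is a 1,3-dipolar cycloaddition of nitrous oxide to an alkene.

Two bonds form, and they join the two ends of the chain to the two ends of the alkene. O1-C8 is a new bond between the oxygen and the methylene end. N2-C5 is a new bond between the negatively charged nitrogen and the carbon that bears the substituent. The oxygen therefore goes to the unsubstituted carbon, and the nitrogen end goes to the substituted one. C8-C5 drops to a single bond. O1-N4 drops to a single bond. N2-N4 is drawn as a double bond on both sides of the arrow, and the formal charges on N2 and N4 are gone in the product. The product ring runs from C5 to N2, N4, O1, C8 and back to C5. In it, C5 bears its hydrogen, the methylene link to the imide, N2 and C8, and it is drawn as a stereocentre, while C8 keeps its two hydrogens. At the saddle point the reacting atoms O1, N4, N2, C5 and C8 form a ring of five atoms.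

How far a bond has come means the share that it has made of its change in Wiberg bond order between the path's two ends; energies are electronic, at B3LYP-D3(BJ)/def2-SVP, in the gas phase, counted from the complex of the two partners. 29.3 kcal/mol up to the saddle point, -3.3 kcal/mol from end to end of the path. The saddle point in numbers: O1-C8 2.04 Å (bond order 0.37) and N2-C5 2.01 Å (bond order 0.45). At the saddle point the two forming bonds have come 43% of their way on the mean; its class, 71 steps computed alike, has a median of 42%, with eight of ten from 39% to 46%: this step lies inside that span. Cut in two at their median reaction energy, +0.9 kcal/mol, these steps part so: the half with the lower reaction energies has its saddle points at a median of 40%, the other half at 44%: in this class the bonds have come less far at the saddle points of the steps with the lower reaction energies; this step is of the half with the lower reaction energies. Beside two other classes computed alike, from the most downhill on, each with its median reaction energy and the median of how far the bonds have come at its saddle points: a 1,3-dipolar cycloaddition of an azomethine ylide to an alkene, 258 steps: -43.0 kcal/mol, 27%; a six-electron ring closure of a dienylketene to a cyclohexa-2,4-dienone, 94 steps: -28.2 kcal/mol, 28%; this step's class, 71 steps: +0.9 kcal/mol, 42%. In this step's class the bonds have come within 4 points of the class's median in eight of ten or more of the steps: so much to allow for on a next step of the class; less far the lower that next step's reaction energy. At the more reliable ωB97M-V/def2-TZVP the median reaction energy for this step's class would be about -5 kcal/mol in place of +0.9 kcal/mol, so over half of the steps counted for it are downhill, not uphill.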